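`CN(C)C(=O)C[C@@:8]1([F:5])[N:7]=[N:3]1`

What do the two sides of the step below hold, and which bonds differ between them? In the reactant the fluorine F5 stands on C8. A methylene carbon next to C8 links it to the carbonyl carbon of a dimethylamide group. The step is `CN(C)C(=O)C[C@@:8]1([F:5])[N:7]=[N:3]1>>CN(C)C(=O)C[C:8][F:5].[N:7]#[N:3]`. The step drawn here, read from left to right, is a loss of dinitrogen from a diazirine to a carbene. The reactant is one molecule with a three-membered ring, whose ring atoms are C8, N7 and N3. Neither nitrogen atom of the ring carries a substituent or a formal charge. The product side holds two separate molecules. One is dinitrogen, made up of N7 and N3. The other is the carbene, and its carbene carbon is C8. Two bonds break, C8-N7 and C8-N3, and the ring is gone with them. Each nitrogen atom has lost its one bond to carbon. N7-N3 rises from a double bond to a triple bond. No bond forms between atoms that stand apart in the reactant. C8 has four bonds as drawn in the reactant and two as drawn in the carbene, where it bears no formal charge.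

A reaction energy here is the product side's energy less the reactant side's, taken between the separate, relaxed molecules of the two sides; everything here is at B3LYP-D3(BJ)/def2-SVP in the gas phase, the geometries and harmonic frequencies too; the class is one in which one molecule becomes two. This step's reaction energy is 13.1 kcal/mol in electronic energy and 8.7 kcal/mol with zero-point energy: a correction of -4.4 kcal/mol. Zero-point energy is what vibrations hold even at absolute zero; two molecules made from one have fewer vibrations together than the one had. For the 8,144 computed steps of whatever class in which one molecule becomes two, the largest with 24 non-hydrogen atoms, the correction has a median of -3.8 kcal/mol, and four in five lie between -5.0 kcal/mol and -2.4 kcal/mol; without a class to go by, the estimate is the electronic reaction energy less 3.8 kcal/mol, give or take 1.4 kcal/mol. The 107 steps counted for this class have their median correction at -4.1 kcal/mol, and four in five of the corrections lie between -4.4 kcal/mol and -3.2 kcal/mol; this step's own correction lies at the lower end of that range. The class's rule gives a further step's reaction energy with zero-point energy as its electronic reaction energy less 4.1 kcal/mol, give or take 0.9 kcal/mol, as far as that range reaches from the median; the two margins come from how far the corrections scatter; the error of the level itself is in neither. This step by the coarser rule: 9.3 kcal/mol, against 8.7 kcal/mol from the calculation, a gap of 0.6 kcal/mol, inside that rule's margin of 1.4 kcal/mol. With the class's median instead, 13.1 kcal/mol less 4.1 kcal/mol makes 9.0 kcal/mol, 0.3 kcal/mol away from the computed 8.7 kcal/mol, inside the class's margin of 0.9 kcal/mol; the nearer estimate is the class's. With the geometries unchanged, a better level, ωB97M-V/def2-TZVP, gives this step an electronic reaction energy of +6.9 kcal/mol.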